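Which bonds change in the step `CC(=O)OC[C:6](=[C:3]=[O:2])[C:5](C)=[O:9].CO[C:10]#[CH:4]>>CO[c:10]1[o:9][c:5](C)[c:6](COC(C)=O)[c:3](=[O:2])[cH:4]1`, and what barrier do two calculations on one set of geometries give for it? In `CC(=O)OC[C:6](=[C:3]=[O:2])[C:5](C)=[O:9]`, the carbon C6 has three neighbours: the ketene carbon C3 with its oxygen O2, the acetyl carbon C5 with its methyl group and its carbonyl oxygen O9, and a methylene group that bears the oxygen of an acetate ester. In `[CH:4]#[C:10]OC`, C10 carries a methoxy group and C4 carries a hydrogen, and a triple bond joins these two carbons. As drawn, from left to right, this step is a [4+2] cycloaddition of an alpha-oxoketene with an alkyne to a 4H-pyran-4-one.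

The alpha-oxoketene reacts through the chain O9, C5, C6 and C3, whose ends are O9 and C3. The alkyne reacts through its two carbons. O9 meets the methoxy-bearing C10, and C3 meets the hydrogen-bearing C4. Two bonds form: O9-C10 and C3-C4. Within the chain, O9-C5 drops to a single bond. C6-C3 drops to a single bond. C5-C6 rises to a double bond. In the alkyne, C10-C4 drops from a triple to a double bond. The acetate ester group, the methyl group on C5 and the methoxy group have no bond that changes. The product `CO[c:10]1[cH:4][c:3](=[O:2])[c:6](COC(C)=O)[c:5](C)[o:9]1` holds a new six-membered ring of one oxygen and five carbons. O9 is now the ring oxygen, between C5 with its methyl group and C10 with its methoxy group; C4 bears its hydrogen, C3 bears O2 as a ring carbonyl oxygen, and C6 bears the methylene group with the acetate ester.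

The geometries come from B3LYP-D3(BJ)/def2-SVP; the barriers, electronic energies in the gas phase, count from the separated molecules. This step's barrier reads 5.3 kcal/mol at B3LYP-D3(BJ)/def2-SVP and 9.5 kcal/mol at B3LYP-D3(BJ)/def2-TZVP, a move by +4.2 kcal/mol. The 47 steps of its class computed alike show +3.4 kcal/mol in the median for that change, eight of ten between +2.9 kcal/mol and +4.1 kcal/mol: this step lies over the upper end of that span. The barrier at B3LYP-D3(BJ)/def2-SVP with the class's median added came within 0.7 kcal/mol of the barrier at B3LYP-D3(BJ)/def2-TZVP in eight of ten or more of these steps: allow for as much on a next step of the class. This step's own sum, 8.7 kcal/mol, misses its barrier at B3LYP-D3(BJ)/def2-TZVP by 0.8 kcal/mol: more than the allowance.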